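`O=c1o[cH:2][cH:3][cH:7][cH:4]1.C1CC1[CH:1]=[CH2:5]>>O=C1O[C@H:2]2[CH:3]=[CH:7][C@@H:4]1[CH2:5][C@H:1]2C1CC1`

`O=c1o[cH:2][cH:3][cH:7][cH:4]1.C[Si](C)(C)O[CH:1]=[CH2:5]>>C[Si](C)(C)O[C@@H:1]1[C@@H:2]2OC(=O)[C@@H:4]([CH:7]=[CH:3]2)[CH2:5]1`

One class holds both reactions shown: taken from left to right as drawn, either one is a Diels-Alder reaction of a 2-pyrone with an alkene.

Same in both: the left-hand side is a six-membered pyrone ring plus one alkene, and the right-hand side is one molecule, a bridged bicyclic lactone. In the pyrone the ring oxygen is bonded to C2 and the carbonyl carbon to C4, with C2, C3, C7 and C4 in a row. The alkene carbons are C1 and C5, and C5 is the methylene end. The right-hand side has two bonds that the left-hand side lacks, C4-C5 and C2-C1, and no bond breaks. C5-C1 drops to a single bond, C3-C2 and C4-C7 each drop to a single bond, and C7-C3 rises to a double bond. C2 and C4 become the bridgeheads.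

The one change is the group on C1, an atom whose bonds change. In the cyclopropyl member a ring carbon of the cyclopropyl group is bonded to C1. In the trimethylsiloxy member the oxygen of the trimethylsiloxy group is bonded to C1. On the left-hand side that group stands on an alkene carbon. On the right-hand side it stands on a ring carbon bonded to C2 and C5, next to the bridgehead C2.

Which member has the lower, that is the more negative, reaction energy is said only for differences above 1.0 kcal/mol; a reaction energy is, for both members, the difference between the separate, relaxed molecules of the two sides, left-hand side subtracted from right-hand side; what is compared throughout is the reaction energy at B3LYP-D3(BJ)/def2-SVP in the gas phase; structures are not part of the comparison: reactants and products are those of B3LYP-D3(BJ)/def2-SVP, and so are the harmonic frequencies; the conditions behind a free energy are an ideal gas at 1 atm for each molecule, and 298.15 K; where two molecules become one, the free motion of two is traded for vibration in one, and the entropy so lost puts the reaction energy in free energy above the electronic one.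

The reaction energies in electronic energy are -25.5 kcal/mol (the cyclopropyl member) and -25.0 kcal/mol (the trimethylsiloxy member); the two differ by 0.5 kcal/mol: too close to call.

For the reaction energy in free energy the calculation returns -7.0 kcal/mol for the cyclopropyl member and -5.1 kcal/mol for the trimethylsiloxy member; the difference comes to 1.9 kcal/mol, and the lower value belongs to the cyclopropyl member.

The difference, the trimethylsiloxy member's reaction energy less the cyclopropyl member's, is what a formal exchange would cost or give: the trimethylsiloxy member's reaction forwards together with the cyclopropyl member's backwards.

Between electronic energy and free energy the shifts in reaction energy are +18.5 kcal/mol for the cyclopropyl member, +19.9 kcal/mol for the trimethylsiloxy member; the difference reads +0.5 kcal/mol in electronic energy and +1.9 kcal/mol in free energy and so changes by 1.4 kcal/mol.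

For 168 counted pairs from 123 reactions of the class, this change of the kind of energy shifts a reaction energy by 18.7 kcal/mol and the difference within a pair by 0.3 kcal/mol, median sizes; in eight pairs out of ten the difference changes by at most 0.7 kcal/mol; a lower member is named in electronic energy in 118 pairs; in free energy that member stays lower in 105, gives way in none, and the call is too close in 13; this pair was itself counted for the class.

For a pair of the class that was not counted, the difference in electronic energy serves as the estimate in free energy, to within 0.7 kcal/mol eight times out of ten; of the 118 ranked pairs the ranking survives in 105; one reaction energy alone shifts by 18.7 kcal/mol in the median, at least double the 0.3 kcal/mol of a difference; the 0.7 kcal/mol reflects how the differences scatter, not how accurate the harmonic treatment is.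

This pair's own difference changes by 1.4 kcal/mol between the two settings, outside the rule's 0.7 kcal/mol; no ranking can be given in electronic energy; in free energy the cyclopropyl member is the lower.

How often such an estimate holds was counted on some computed cases of the class; for further cases it may hold less often.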